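Which bonds have to be made and broken in `Cl[C:7]#[N+:9][N-:4]c1ccccc1.O=C[CH:6]=[CH2:3]>>O=C[C@@H:6]1[C:7](Cl)=[N:9][N:4](c2ccccc2)[CH2:3]1`, and how high is the barrier to doing it?

As drawn, from left to right, this step is a 1,3-dipolar cycloaddition of a nitrile imine to an alkene.

Two bonds have to be made: C7-C6 and N4-C3. Nothing is broken outright, and two bonds that are already there lose order. C7-N9 drops from a triple to a double bond, and C6-C3 drops to a single bond.

Now look at what carries those atoms. One molecule is `Cl[C:7]#[N+:9][N-:4]c1ccccc1`, built around a chain of three atoms, C7, N9 and N4. C7 carries a chlorine atom and is triple-bonded to N9. N9 has a formal positive charge and a single bond to N4. N4 has a formal negative charge and carries a phenyl ring. The two ends of this chain, C7 and N4, are the atoms that take up the new bonds.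

The other molecule is `[CH2:3]=[CH:6]C=O`, and its carbon-carbon double bond joins C6 to C3. C3 is the methylene end, with two hydrogens. C6 carries one hydrogen and the aldehyde group, and neither the carbon nor the oxygen of that group is among the atoms whose bonds change. The labels settle the pairing: C7 joins the carbon with the aldehyde group, and N4 joins the methylene end.

The product, `O=C[C@H:6]1[CH2:3][N:4](c2ccccc2)[N:9]=[C:7]1Cl`, has a new five-membered ring made of C7, N9, N4, C3 and C6, and the formal charges are gone. C7 now bears chlorine and a double bond to N9, and C6 is a stereocentre bearing the aldehyde group.

Geometries from B3LYP-D3(BJ)/def2-SVP; on them electronic energies in the gas phase, barriers from the complex of the two partners. A complex of the two molecules lies 6.6 kcal/mol below them at B3LYP-D3(BJ)/def2-SVP, and the saddle point 2.9 kcal/mol below them: counted from the separated molecules the barrier would be negative, so the barriers here count from the complex. One caution: in a basis of this size each partner borrows the other's basis functions once the two are close, which lowers the complex and the transition state by a few kcal/mol against the separated molecules (basis-set superposition). Between B3LYP-D3(BJ)/def2-SVP and ωB97M-V/def2-TZVP this step's barrier moves by +2.4 kcal/mol: from 3.7 kcal/mol to 6.1 kcal/mol. The 285 steps of its class computed alike show +1.8 kcal/mol in the median for that change, eight of ten between +0.5 kcal/mol and +3.1 kcal/mol: this step lies inside that span. The barrier at B3LYP-D3(BJ)/def2-SVP with the class's median added came within 1.3 kcal/mol of the barrier at ωB97M-V/def2-TZVP in eight of ten or more of these steps: allow for as much on a next step of the class. This step's own sum, 5.5 kcal/mol, misses its barrier at ωB97M-V/def2-TZVP by 0.6 kcal/mol: within the allowance; without the median added the miss is 2.4 kcal/mol; this step is one of the 285 steps counted.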